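How high is the barrier for this step on a cobalt complex that carries both a hydrogen and an alkene on the metal?

`[CoH:1]<-1(<-[C-]#[O+])(<-[C-:4]#[O+])(<-[CH:3](CN2c3ccccc3SC(C2=O)(C)C)=[CH2:5]1)<-[P:2](C)(C)C>>[Co:1](<-[C-:4]#[O+])(<-[C-]#[O+])(<-[P:2](C)(C)C)[CH2:5][CH2:3]CN1C(C(C)(Sc2c1cccc2)C)=O`

The step is a hydride shift from cobalt to the inner carbon of a bound alkene. The inner carbon C3 bears a methylene group tied to the nitrogen of a lactam ring, and that ring holds a sulfur atom and is fused to a benzene ring. A neural network potential named OrbMol v2 gave energies and structures; OrbMol v2 was fitted to ωB97M-V/def2-TZVPD, and a small network taught at that level on similar steps corrected energies and geometries alike. The metal holds H1 directly and holds the alkene through C3 and C5 side-on. In the starting complex Co1 holds trimethylphosphine and two carbon monoxide ligands. At the start P2 stands opposite H1 on Co1, and at the end it still stands opposite H1. The alkene starts turned across the bond from Co1 to H1 and must line up on the way. C3-H1 forms while Co1-H1 and Co1-C3 turn into an agostic contact. The end structure is a cobalt alkyl whose metal-bound carbon is C5. The drawing omits it, but at the end H1 and C3 are still held by Co1, an agostic contact. The complex was computed as a singlet at all three points.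

The forecaster was given the structures, the type of step, the method and a remark on the start, and no number. The forecaster reasoned that the alkene had to turn about its bond to the metal while H1 bent off its axis, and it judged this motion costly because it weakened back-donation into the alkene. It saw the electron-rich trimethylphosphine as strengthening that back-donation, and it expected the two carbonyls to draw density away and keep the metal moderately electrophilic. It reasoned that hydrogen, with a spherical orbital able to bond in any direction, moves readily, and it took the intrinsic cost of the insertion as small. It then added the rotation and the loosening of the alkene's hold on the metal, which brought its estimate to a moderate value. It expected the lactam-bearing methylene on C3 to add some crowding, and it judged the lactam carbonyl and the sulfur too remote to count for much. It pictured the product as an unsaturated alkyl held by an agostic contact, and it therefore expected a saddle point resembling a hydride leaning onto the alkene, with C3-H1 still long. It also reasoned that Co1-H1 would stretch only a little, as the metal kept much of its contact with the hydrogen through the saddle point.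

Gas-phase electronic energy is meant, measured from the starting minimum. The step faces a barrier of 5.5 kcal/mol. The barrier belongs to one starting conformer. For the barrier the guess came to 10.5 kcal/mol, 5.0 kcal/mol too high. End minus start comes to 0.4 kcal/mol, and the two count as level. Electronic energies include no zero-point energy, while a hydrogen moves in this step. C3-H1 goes from 1.67 Å at the saddle to 1.23 Å in the second minimum. The forecast of 1.70 Å for C3-H1 at the saddle ended up 0.03 Å too long. Co1-H1 is 1.49 Å at the transition state, against 1.46 Å in the first minimum and 1.63 Å in the second minimum. On Co1-H1 in the transition structure the forecaster named 1.53 Å, which is 0.04 Å too long. Co1-C3 passes from 2.09 Å through 2.13 Å at the transition state to 2.15 Å. C3-C5 is 1.40 Å in the first minimum, 1.40 Å at the saddle point and 1.47 Å in the second minimum. At the transition state Co1-C5 is 2.07 Å, in the second minimum 1.97 Å. Co1-P2 moves from 2.24 Å through 2.16 Å at the saddle point to 2.13 Å. At the saddle point Co1-C4 comes to 1.80 Å; it is 1.77 Å in the first minimum and 1.82 Å in the second minimum. At the transition state the angle C5-Co1-H1 comes to 90°. Forms with the ligands rearranged were not computed. No other reactive group of the molecule was examined. The earlier and later steps of the cycle were not computed. The drawing fixed which carbon ends on cobalt, and the calculation did not choose it.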